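I begin with the drawing: `CC(C)(C)O[C@:2](Oc1ccccc1)([N@@H+:6]1[C@@H](c2ccc(O)cc2)OCC1(CO)CO)[O-:3].[nH:4]1[c:10](cccc1)=[O:9]>>O([C@@:2]([OH:3])([N:6]1C(CO)(CO[C@@H]1c1ccc(O)cc1)CO)Oc1ccccc1)C(C)(C)C.c1c[n:4][c:10](cc1)[OH:9]`. The forecaster thought at once of the separated charges on O3 and N6. It reasoned that these charges would be poorly stabilised in the gas phase. It concluded that the substrate should be a very high-energy species. Neutralising the charges should release a large amount of energy. The forecaster reasoned that the tautomer change of the pyridone should cost little in the gas phase. It expected a strongly exergonic step.

Now I commit to what I can read off the structures myself. O3 bears the negative charge in the substrate and N6 bears the positive one. Both are bonded to C2. H6 is bonded to N6. In the pyridone, H4 is bonded to N4 and O9 is bonded to C10. O3-H4 forms and H6-O9 forms. N6-H6 breaks and N4-H4 breaks. Those are the four bonds I must watch. Two protons move, so I will treat them one at a time. As drawn, the step is a proton relay via 2-pyridone which converts a zwitterionic tetrahedral adduct into the neutral one.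

Back to the forecaster's reasoning. The forecaster reasoned that the alkoxide O3 should be a powerful base. The forecaster judged that the proton on N6 should be very acidic and that O9 should be a good acceptor. It expected one concerted but asynchronous motion. It argued that zero-point loss in the transferring modes should reduce the free energy barrier further. The forecaster expected an early transition state. It expected the strong contact from N4 to O3 to stretch N4-H4 well beyond its normal length all the same. It expected H4 to remain slightly closer to N4 than to O3.

Now I open the calculation. Both energies and geometries come from the neural network potential OrbMol v2. One note before any energy: gas-phase free energy (low modes after Grimme, at 298 K and 1 atm) is meant, counted from the minimum on the reactant side; at the reactant end the molecules form a single complex.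

How high is the step? The climb comes out as a 6.2 kcal/mol barrier. The blind guess of 3.0 kcal/mol for the barrier lay 3.2 kcal/mol too low. The start is one located arrangement of the partners, in one conformer, which need not be the lowest.

I turn to the protons, and I take H6 now. On N6 I read N6-H6 measuring 1.04 Å at the path's start. The saddle point shows N6-H6 at 1.15 Å at the transition state beside H6-O9 at 1.39 Å at the saddle. Then I note H6-O9 of length 0.99 Å at the path's end.

How far have the bonds changed at the transition state? Wiberg bond orders were computed with GFN2-xTB. The two bonds that form carry a bond order of 0.64 for O3-H4 in the transition structure and a bond order of 0.27 for H6-O9. The two bonds that break carry a bond order of 0.61 for N6-H6 and a bond order of 0.22 for N4-H4. Three further bonds have numbers too. I read a bond order of 1.09 for C2-O3, a bond order of 0.85 for N6-C2 and a bond order of 1.34 for O9-C10.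

Now H4. On the pyridone side I note an N4-H4 separation of 1.04 Å at the start of the path. Next comes N4-H4 measuring 1.51 Å in the transition state. The guess of 1.20 Å for N4-H4 lay 0.31 Å too short. N6-H6 at the transition state, 1.15 Å, is shorter than N4-H4, 1.51 Å.

The O3 side remains. I note O3-H4 of length 1.00 Å at the end of the path. Next to it I set O3-H4 measuring 1.07 Å at the saddle point. The forecast of 1.33 Å for O3-H4 lay 0.26 Å too long. The potential was trained to match ωB97M-V/def2-TZVPD. To agree with DFT on steps of this kind, the energy of the saddle point was lowered by three tenths of a kcal/mol.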